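`[H]/N=C(/C)[N:1]1C[C:9]1=C.[H][H]`

Student: How high is the barrier for adding dihydrogen across the ring bond N1-C9, and what does the transition state look like?

Tutor: Let me begin with what a forecaster could see and what was hidden. Visible were the drawn structures, the four bonds that change, the method and the medium. Hidden was every number of the calculation. The reaction is `[H]/N=C(/C)[N:1]1C[C:9]1=C.[H][H]>>[H]/N=C(/C)[NH:1]C[CH:9]=C`. In the reactant `[H]/N=C(/C)[N:1]1C[C:9]1=C`, N1 and C9 belong to a three-membered ring, C9 carries an exocyclic methylene group, and N1 carries the amidine carbon. The partner is `[H][H]`. Between reactants and product, the ring bond N1-C9 breaks and Ha-Hb breaks, while N1-Ha forms and C9-Hb forms. The four reacting atoms make a ring of four at the transition state, and the product `[H]/N=C(/C)NCC=C` is a single open-chain molecule.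

Now the reasoning from the structures alone. The forecaster reasoned that adding dihydrogen across a single bond without a catalyst should be costly, because the bond between the two hydrogens is strong and the four-centre arrangement would give poor overlap. It reasoned that opening the small ring should give back some of that cost at the transition state. It mistakenly thought that the exocyclic double bond could spread whatever character develops on C9 over the allyl fragment, when in fact C9 is vinylic and its bond to N1 is orthogonal to that π bond. The barrier was therefore expected to be that of an uncatalysed addition with some relief taken off. For the geometry, the forecaster pictured N1 taking Ha as a proton and C9 taking Hb as a hydride-like atom. It expected the bond to nitrogen to be the more advanced of the two new bonds, and it expected the bond to carbon to be still long. As a whole, the transition state was guessed to be central.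

Next, the calculation. A word on terms: by bond order is meant the Wiberg bond order in the IAO basis, by charge the IAO charge, at B3LYP-D3(BJ)/def2-SVP on the data set's geometries. The geometry at the saddle point has lengths of 1.86 Å for C9-Hb and 1.12 Å for N1-Ha and 1.32 Å for Ha-Hb and 1.53 Å for N1-C9 at the transition state. On how far the two new bonds have come: N1-Ha has made 67% of its change in bond order, and C9-Hb has made 27% of its change in bond order. For the two bonds that break: Ha-Hb has made 77% of its change in bond order, and N1-C9 has made 21% of its change in bond order. Over all four, on average the four forming and breaking bonds stand at 48% of their change in bond order. The two hydrogens carry unlike charges: the calculation gives Ha with a charge of 0.24 e and Hb with a charge of -0.39 e.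

For the energies a convention is needed: what follows is electronic energy at B3LYP-D3/TZVP in the gas phase wherever nothing else is named, with each barrier counted from the separate reactants, each as the data set optimised it on its own. Bond orders and charges are ours, at B3LYP-D3(BJ)/def2-SVP on the geometries of the RGD1 data set; the energies are that set's own, at B3LYP-D3/TZVP; the set assigned the saddle point to this reaction with a trained classifier, and it reports no path followed from it at a DFT level. The calculation gives a barrier of 72.9 kcal/mol in electronic energy at B3LYP-D3/TZVP in the gas phase (above the separate reactants, each as the data set optimised it on its own). For the two sides it gives a reaction energy in electronic energy at B3LYP-D3/TZVP in the gas phase (between the molecules of the two sides, each as the data set optimised it on its own) that comes to -57.0 kcal/mol. The way back has a reverse barrier of 129.9 kcal/mol in electronic energy at B3LYP-D3/TZVP in the gas phase (above the product as the data set optimised it on its own).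

Now item by item. On the barrier: the blind forecast of 55.0 kcal/mol for the barrier in electronic energy at B3LYP-D3/TZVP in the gas phase (above the separate reactants, each as the data set optimised it on its own) lies 17.9 kcal/mol under the calculated value. On the bond to carbon: the blind forecast of 1.55 Å for C9-Hb at the transition state is 0.31 Å shorter than the calculated value. On the bond to nitrogen: the forecast of 1.35 Å for N1-Ha is 0.23 Å longer than the calculated value. On the position of the saddle point: the blind forecast that the transition state would be central holds: the saddle point is central.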